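The two partners are `[CH2:2]=[N+:5]=[N-:8]` and `C1[CH:6]=[CH:9]1`. In the first, the methylene carbon C2 is bonded to the central nitrogen N5, which carries the formal positive charge, and N5 is bonded to the terminal nitrogen N8, which carries the formal negative charge. C2 bears two hydrogen atoms and nothing else. In the second, C6 and C9 are the two doubly bonded carbons of a three-membered ring; each bears one hydrogen, and both are joined to the same ring methylene group. The product `C1[C@H:6]2[CH2:2][N:5]=[N:8][C@@H:9]12` shows what must happen. C2-C6 forms and N8-C9 forms, so the three-atom chain is tied by its two ends to the two ring carbons. C2-N5 drops to a single bond and C6-C9 drops to a single bond. The small carbon ring is still present in the product, now sharing its C6-C9 edge with the newly made heterocycle, and the formal charges of the starting chain are gone.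

At the saddle point the reacting atoms C2, N5, N8, C9 and C6 form a ring of five atoms. The saddle point and the minima on both sides were optimised at B3LYP-D3(BJ)/def2-SVP, and every other level enters as a single point on those structures. How high is the barrier at the level of the geometries? What do the other levels give for it, and what for the reaction energy? By how much does each barrier differ from that of the geometries' own level?

A convention comes before any energy: the level is B3LYP-D3(BJ)/def2-SVP in the gas phase and the energies are given in electronic energy, unless something else is named; a barrier is counted from the separated molecules. For the approach of the two molecules the calculation finds a barrier of 6.8 kcal/mol in electronic energy above the separated molecules at B3LYP-D3(BJ)/def2-SVP in the gas phase. The single points are taken in the order of their names, and the list opens with a barrier of 10.6 kcal/mol in electronic energy above the separated molecules at B3LYP/6-31G(d)//B3LYP-D3(BJ)/def2-SVP in the gas phase. Next comes a barrier of 5.7 kcal/mol in electronic energy above the separated molecules at B3LYP-D3(BJ)/6-31G(d)//B3LYP-D3(BJ)/def2-SVP in the gas phase. The third single point yields a barrier of 8.6 kcal/mol in electronic energy above the separated molecules at B3LYP-D3(BJ)/def2-TZVP//B3LYP-D3(BJ)/def2-SVP in the gas phase, and the fourth a barrier of 7.8 kcal/mol in electronic energy above the separated molecules at M06-2X/6-31G(d)//B3LYP-D3(BJ)/def2-SVP in the gas phase.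

Now the reaction energies. The optimised structures correspond to a reaction energy of -60.0 kcal/mol in electronic energy between the separate, relaxed molecules of the two sides at B3LYP-D3(BJ)/def2-SVP in the gas phase. The single points, in the same order, begin with a reaction energy of -60.3 kcal/mol in electronic energy between the separate, relaxed molecules of the two sides at B3LYP/6-31G(d)//B3LYP-D3(BJ)/def2-SVP in the gas phase and a reaction energy of -64.8 kcal/mol in electronic energy between the separate, relaxed molecules of the two sides at B3LYP-D3(BJ)/6-31G(d)//B3LYP-D3(BJ)/def2-SVP in the gas phase. They continue with a reaction energy of -56.6 kcal/mol in electronic energy between the separate, relaxed molecules of the two sides at B3LYP-D3(BJ)/def2-TZVP//B3LYP-D3(BJ)/def2-SVP in the gas phase and a reaction energy of -68.6 kcal/mol in electronic energy between the separate, relaxed molecules of the two sides at M06-2X/6-31G(d)//B3LYP-D3(BJ)/def2-SVP in the gas phase.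

The differences in barrier remain, each counted against the geometries' own level. In electronic energy in the gas phase, the change from B3LYP-D3(BJ)/def2-SVP to B3LYP/6-31G(d)//B3LYP-D3(BJ)/def2-SVP raises the barrier, counted from the separated molecules, by 3.8 kcal/mol. In electronic energy in the gas phase, the change from B3LYP-D3(BJ)/def2-SVP to B3LYP-D3(BJ)/6-31G(d)//B3LYP-D3(BJ)/def2-SVP lowers the barrier, counted from the separated molecules, by 1.1 kcal/mol. In electronic energy in the gas phase, the change from B3LYP-D3(BJ)/def2-SVP to B3LYP-D3(BJ)/def2-TZVP//B3LYP-D3(BJ)/def2-SVP raises the barrier, counted from the separated molecules, by 1.8 kcal/mol. In electronic energy in the gas phase, the change from B3LYP-D3(BJ)/def2-SVP to M06-2X/6-31G(d)//B3LYP-D3(BJ)/def2-SVP moves the barrier, counted from the separated molecules, by 1.0 kcal/mol, which counts as about the same. Outside that comparison, ωB97M-V/def2-TZVP, which benchmarks usually find more accurate, gives this step a barrier of 9.9 kcal/mol and a reaction energy of -65.1 kcal/mol on the same geometries.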